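The forecaster thought first of a hydrogen hopping between neighbours. In `Nc1[cH:9][nH:7][c:3](=O)[nH]1` the ring carbon C9 carries H9, and the atom next to it in the ring is N7, which already holds a hydrogen of its own and is also joined to the carbonyl carbon C3. In `NC1=[C-:9][NH2+:7][C:3](=O)N1` the C9-H9 bond breaks and the N7-H9 bond forms, so N7 is drawn with a positive formal charge and C9 with a negative one. The reacting atoms H9, C9 and N7 make a ring of three atoms at the transition state.

What would such a passage cost? The forecaster reasoned that the hydrogen would have to bridge both atoms at once over a short edge. It expected poor overlap to both partners there, and it expected the shift to be costly for that reason alone.

Where on the path would the saddle point lie? The forecaster reasoned that the reactant ring would be well delocalized. It thought that the amino group would push electron density toward C9 and would do nothing to steady a negative charge there. It argued that the carbonyl group would offer that carbon no direct relief, since it hangs on N7. With no surrounding medium to steady separated charges, the product was expected to lie high above the reactant. The forecaster concluded that the transition state should therefore be product-like.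

How long would the two changing bonds be at that point? The forecaster pictured the hydrogen roughly midway in the three-membered arrangement, with the bond to carbon stretched. It guessed that the new bond to nitrogen would be the shorter of the two, because bonds from nitrogen to hydrogen should be shorter than those from carbon and because it expected a product-like saddle point.

Now the geometry from the calculation. The path starts with C9-H9 measuring 1.08 Å at the reactant end of the path. The saddle point shows N7-H9 at 1.16 Å and C9-H9 at 1.40 Å at the transition state. The end of the journey has N7-H9 measuring 1.03 Å at the product end of the path. As to the course in between, the path runs in one stage.

How far have the bonds changed at the saddle point? A word on terms: by bond order is meant the Wiberg bond order in the IAO basis, by charge the IAO charge, at B3LYP-D3(BJ)/def2-SVP. The calculation gives an N7-H9 bond order of 0.52 at the transition state and a C9-H9 bond order of 0.34. By that count, on average the two forming and breaking bonds stand at 62% of their change in bond order. The bond from N7 to the carbonyl carbon is drawn single on both sides, and the calculation gives an N7-C3 bond order of 0.98.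

Where does the charge go? The calculation starts from C9 with a charge of -0.18 e at the reactant end of the path and H9 with a charge of 0.15 e. At the saddle point it finds C9 with a charge of -0.44 e at the transition state and H9 with a charge of 0.31 e.

How high is the pass? For the energies, barriers are counted from the minimum at the reactant end of the path; unless something else is named they are given in electronic energy, in the gas phase, at ωB97M-V/def2-TZVP//B3LYP-D3(BJ)/def2-SVP. The calculation gives a barrier of 85.9 kcal/mol in electronic energy above the minimum at the reactant end of the path at ωB97M-V/def2-TZVP//B3LYP-D3(BJ)/def2-SVP in the gas phase. For the whole step it gives a reaction energy of 66.9 kcal/mol in electronic energy between the minima at the two ends of the path at ωB97M-V/def2-TZVP//B3LYP-D3(BJ)/def2-SVP in the gas phase.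

There remain the guesses, one at a time. On the position of the saddle point: the blind forecast that the transition state would be late holds: the saddle point is late. On the bond to carbon: the blind forecast of 1.40 Å for C9-H9 at the transition state came out exactly right, which counts as a hit. On the bond to nitrogen: the forecast of 1.30 Å for N7-H9 came out 0.14 Å too long, which counts as a hit. On the height: the blind forecast of 65.0 kcal/mol for the barrier in electronic energy above the minimum at the reactant end of the path at ωB97M-V/def2-TZVP//B3LYP-D3(BJ)/def2-SVP in the gas phase came out 20.9 kcal/mol too low.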